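Groups at the reacting atoms, read straight off the drawing of `N#Cc1ccc([N+:5]([CH-:9][CH:4]=[CH2:7])=[CH2:8])cc1>>N#Cc1ccc([N:5]2[CH:9]=[CH:4][CH2:7][CH2:8]2)cc1`: N5 carries a benzene ring, and the cyano group sits para to N5 on that ring. Every other group on the reacting atoms is a hydrogen.

The step drawn here, read from left to right, is a 1,5-electrocyclisation of a C-vinyl azomethine ylide.

The reactant `[CH2:7]=[CH:4][CH-:9][N+:5](=[CH2:8])c1ccc(C#N)cc1` has the benzene ring as its one ring. N5 has a formal positive charge and a double bond to C8, a methylene end with two hydrogens. C9, also bonded to N5, has a formal negative charge, one hydrogen and a single bond to C4. The two formal charges cancel, so the molecule is neutral overall. C4 has one hydrogen and a double bond to C7, the methylene end of the vinyl group. The atoms therefore run in an open line C8, N5, C9, C4, C7, and the two methylene ends have no bond between them as drawn.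

C8-C7 forms, a new carbon-carbon single bond between those two ends. N5-C8 drops to a single bond. C4-C7 drops to a single bond. C9-C4 rises to a double bond. No hydrogen changes its carbon, and no bond of the benzene ring or the cyano group changes.

The product `N#Cc1ccc([N:5]2[CH:9]=[CH:4][CH2:7][CH2:8]2)cc1` has a new five-membered ring with N5 as its one nitrogen, and it carries no formal charges. N5 bears the aryl group and the ring carbons C8 and C9. C9 and C4 each bear one hydrogen, and C7 and C8 each bear two.

Geometries from B3LYP-D3(BJ)/def2-SVP; on them electronic energies in the gas phase, barriers from the reactant at its lowest located minimum.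

This step's barrier reads 8.3 kcal/mol at B3LYP-D3(BJ)/def2-SVP and 6.9 kcal/mol at ωB97M-V/def2-TZVP, a move by -1.4 kcal/mol.

That move has a median of -1.6 kcal/mol in its class (49 steps computed alike) and runs from -1.9 kcal/mol to -0.7 kcal/mol in eight of ten: this step lies inside that span.

The barrier at B3LYP-D3(BJ)/def2-SVP with the class's median added came within 0.9 kcal/mol of the barrier at ωB97M-V/def2-TZVP in eight of ten or more of these steps: allow for as much on a next step of the class.

This step's own sum, 6.7 kcal/mol, misses its barrier at ωB97M-V/def2-TZVP by 0.2 kcal/mol: within the allowance; taken as it is, the barrier at B3LYP-D3(BJ)/def2-SVP misses that at ωB97M-V/def2-TZVP by 1.4 kcal/mol; this step is itself among the 49 steps counted.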